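`CC(=O)Oc1ccc[n:7][c:5]1[N:9]=[N+:1]=[N-:2]`

Look first at what sits on the pyridine ring. C5 carries the azide chain through N9, the ring nitrogen N7 is bonded to C5, and the carbon on the other side of C5 bears the acetoxy group. Here is the step as drawn: `CC(=O)Oc1ccc[n:7][c:5]1[N:9]=[N+:1]=[N-:2]>>CC(=O)Oc1ccc[n:7]2[c:5]1[n:9][n:1][n:2]2`. What has to happen? N2, the far end of the chain, must reach N7, and the new bond N7-N2 forms. Now look at the product, and you can count a five-membered ring fused to the pyridine ring.

As drawn, from left to right, this step is an azide-tetrazole ring closure.

What would you forecast from the drawing alone? The forecaster pictured N7 giving its lone pair to N2 while the azide bends. It reasoned that the bending and the disturbance at N7 should both cost energy. It reasoned that a concerted shift of electrons should keep the barrier well below that of a stepwise path. The forecaster argued that this ring closure should be reversible and crossable at ordinary temperatures. For the step as a whole, the new fused ring was expected to offset what the azide and the N7 lone pair would give up. The forecaster thought that the acetoxy group should draw electron density from the ring and weaken the drive toward the ring form. The forecaster concluded that the ring form should be the favoured side.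

Now turn to the calculation. Energies are given in electronic energy at ωB97M-V/def2-TZVP//B3LYP-D3(BJ)/def2-SVP in the gas phase, unless something else is named, and a barrier is counted from the reactant at its lowest located minimum. How high is the climb? The calculation sets the ring closure at a barrier of 19.9 kcal/mol in electronic energy above the reactant at its lowest located minimum at ωB97M-V/def2-TZVP//B3LYP-D3(BJ)/def2-SVP in the gas phase. The blind forecast of 21.0 kcal/mol for the barrier in electronic energy above the reactant at its lowest located minimum at ωB97M-V/def2-TZVP//B3LYP-D3(BJ)/def2-SVP in the gas phase came out 1.1 kcal/mol too high, which counts as a hit.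

Does that climb depend on the method you choose? Keeping the structures of the saddle point and of the minima on both sides as B3LYP-D3(BJ)/def2-SVP gave them, the barrier in electronic energy above the reactant at its lowest located minimum in the gas phase is 20.4 kcal/mol at B3LYP-D3(BJ)/def2-SVP, 17.7 kcal/mol at B3LYP-D3(BJ)/6-31G(d), 23.5 kcal/mol at M06-2X/def2-TZVP and 19.9 kcal/mol at ωB97M-V/def2-TZVP. Take two of those shifts one at a time. Set against B3LYP-D3(BJ)/def2-SVP, B3LYP-D3(BJ)/6-31G(d)//B3LYP-D3(BJ)/def2-SVP lowers the barrier, counted from the reactant at its lowest located minimum, by 2.7 kcal/mol, both in electronic energy in the gas phase. Set against B3LYP-D3(BJ)/def2-SVP, M06-2X/def2-TZVP//B3LYP-D3(BJ)/def2-SVP raises the barrier, counted from the reactant at its lowest located minimum, by 3.1 kcal/mol, both in electronic energy in the gas phase.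

And what if you surround the molecule with a continuum? Going from the gas phase to the SMD (solvation model based on density) continuum model of acetonitrile at B3LYP-D3(BJ)/def2-SVP, in electronic energy, lowers the barrier, counted from the reactant at its lowest located minimum, by 1.8 kcal/mol. Now take a second solvent, treated with two models. Going from the gas phase to the SMD (solvation model based on density) continuum model of toluene at B3LYP-D3(BJ)/def2-SVP, in electronic energy, lowers the barrier, counted from the reactant at its lowest located minimum, by 1.1 kcal/mol. Going from the gas phase to a conductor-like polarizable continuum model of toluene at B3LYP-D3(BJ)/def2-SVP, in electronic energy, moves the barrier, counted from the reactant at its lowest located minimum, by 0.5 kcal/mol, which counts as about the same.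

Where does the step lead? The path ends with a reaction energy of -3.8 kcal/mol in electronic energy between the minima at the two ends of the path at ωB97M-V/def2-TZVP//B3LYP-D3(BJ)/def2-SVP in the gas phase. Beside it stands a reaction energy of 2.0 kcal/mol in electronic energy between the minima at the two ends of the path at B3LYP-D3(BJ)/def2-SVP in the gas phase. You can also set the two sides apart, which gives a reaction energy of -3.8 kcal/mol in electronic energy between the separate, relaxed molecules of the two sides at ωB97M-V/def2-TZVP//B3LYP-D3(BJ)/def2-SVP in the gas phase. The blind forecast of -3.0 kcal/mol for the reaction energy in electronic energy between the separate, relaxed molecules of the two sides at ωB97M-V/def2-TZVP//B3LYP-D3(BJ)/def2-SVP in the gas phase came out 0.8 kcal/mol too high, which counts as a hit.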